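`C[N+:7](=[CH2:1])[CH2-:8].CO/[CH:6]=[CH:2]/C`

What does one ethyl group on C1 of the dipole do to the barrier of this cycloaddition and to its transition state? The hydrogen member is drawn as `C[N+:7](=[CH2:1])[CH2-:8].CO/[CH:6]=[CH:2]/C>>CO[C@H:6]1[CH2:8][N:7](C)[CH2:1][C@@H:2]1C`, the ethyl member as `CC/[CH:1]=[N+:7](\C)[CH2-:8].CO/[CH:6]=[CH:2]/C>>CC[C@@H:1]1[N:7](C)[CH2:8][C@H:6](OC)[C@H:2]1C`. Both use the same alkene, `C/[CH:2]=[CH:6]/OC`, with a methyl group on C2 and a methoxy group on C6. In the dipole, N7 is the middle atom and bears a methyl group, while C1 and C8 are the two ends. C8 is a methylene end in both members. C1 carries two hydrogens in `C=[N+]([CH2-])C`, and in `[CH2-]/[N+](C)=C/CC` one of these two is replaced by the ethyl group. Nothing else differs.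

Reading the drawn products, two bonds form, C1-C2 and C8-C6, and they close a five-membered ring of C1, C2, C6, C8 and N7. C1-N7 and C2-C6 each drop to a single bond. The ethyl group therefore sits directly on an atom that gains a bond.

Three questions are open. How far does the group shift the barrier? At the transition state, how far has each new bond come, and what happens at C1 itself? Where does each step end?

Begin with the barrier. For the energies, the level is ωB97M-V/def2-TZVP//B3LYP-D3(BJ)/def2-SVP in the gas phase, the energies are given in electronic energy and a barrier is counted from the separated molecules, unless something else is named. Going from the hydrogen member to the ethyl member lowers the barrier in electronic energy above the separated molecules at ωB97M-V/def2-TZVP//B3LYP-D3(BJ)/def2-SVP in the gas phase by 3.4 kcal/mol, from 3.0 kcal/mol to -0.4 kcal/mol.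

Now the transition states. Each member passes through an exo transition state in which the reacting atoms form a ring of five atoms. Endo and exo go by the alkene's methyl group here, and not by its ether group. Bond orders are Wiberg bond orders in the IAO basis and charges are IAO charges, at B3LYP-D3(BJ)/def2-SVP. The bond to ask about next is C1-C2, the one made at the carbon with the group, and beside it stands C8-C6. Which of the two has come further in each member? C1-C2 and C8-C6 are about equally far along at the transition state of the hydrogen member, and C8-C6 and C1-C2 are about equally far along at the transition state of the ethyl member. In the calculation, the transition state is early in both members.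

Side by side, the two members are about the same in the share of its change in bond order that C1-C2 has made, the share of its change in bond order that C8-C6 has made, the charge on C8, the charge on C2 and the charge on C6, all at the transition state. At the carbon that carries the change, the charge on C1 at the transition state of the hydrogen member, -0.28 e, is more negative than that at the transition state of the ethyl member, -0.11 e.

Both steps end in the ring, and the reaction energy in electronic energy between the separate, relaxed molecules of the two sides at ωB97M-V/def2-TZVP//B3LYP-D3(BJ)/def2-SVP in the gas phase for the hydrogen member, -70.3 kcal/mol, is higher than that for the ethyl member, -73.8 kcal/mol. Finally, taken from the geometry calculation itself, the barrier in electronic energy above the separated molecules at B3LYP-D3(BJ)/def2-SVP in the gas phase for the hydrogen member, -0.5 kcal/mol, is higher than that for the ethyl member, -3.3 kcal/mol.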